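I start with what is drawn. The starting structure is `Fc1ccc([C:8]([CH2:9][CH2:1][CH:6]=[CH2:4])=[CH2:5])cc1`. C8 carries the para-fluorophenyl ring. C8 is also double-bonded to the methylene C5 and single-bonded to the methylene C9. C9 is joined to C1, another methylene. C1 is joined to C6, which bears one hydrogen and is double-bonded to the terminal methylene C4. I have a chain of six carbons with a double bond at each end and the aryl group on C8.

Now the change. I write it out in full: `Fc1ccc([C:8]([CH2:9][CH2:1][CH:6]=[CH2:4])=[CH2:5])cc1>>Fc1ccc([C:8](=[CH2:9])[CH2:5][CH2:4][CH:6]=[CH2:1])cc1`. C4-C5 forms. C1-C9 breaks. C6-C1 rises to a double bond, and C9-C8 rises to a double bond. C4-C6 drops to a single bond, and C8-C5 drops to a single bond. I compare the two sides without labels. The product is `C=CCCC(=C)c1ccc(F)cc1`, the same compound as the reactant. The aryl group stays on C8 throughout.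

Where is the fork? The bonds are the same on both paths. The reacting atoms form a ring of six atoms at the transition state, and that ring has one of two shapes. One path goes by the name chair, the other by the name boat.

Before any number, I note what a forecaster made of the structures alone. The forecaster reasoned that in the chair the two three-carbon fragments would be staggered. It thought that the filled orbitals on C6 and C8 would not point at each other there. In the boat it expected those two carbons to be eclipsed and brought close, which should add a repulsive interaction. It also expected the partial bonds at both ends of the boat to be eclipsed. The forecaster judged that the aryl group on C8 would point outward in both shapes. It reasoned that the aryl group would delocalise radical-like character at C8 to a like degree in both. The gap might shrink somewhat through that effect, but the forecaster expected that the chair path would have the lower barrier.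

I need energies now, and I fix the convention once: the level is ωB97M-V/def2-TZVP//B3LYP-D3(BJ)/def2-SVP in the gas phase and the energies are given in electronic energy, unless something else is named; a barrier is counted from the reactant at its lowest located minimum. On the question of which shape: the blind forecast that the chair path would have the lower barrier holds: the barrier in electronic energy above the reactant at its lowest located minimum at ωB97M-V/def2-TZVP//B3LYP-D3(BJ)/def2-SVP in the gas phase on the chair path, 36.7 kcal/mol, is lower than that on the boat path, 44.5 kcal/mol. The blind forecast of 6.0 kcal/mol for the gap by which the chair path would lie below the other, both barriers taken in electronic energy above the reactant at its lowest located minimum at ωB97M-V/def2-TZVP//B3LYP-D3(BJ)/def2-SVP in the gas phase, came out 1.8 kcal/mol too small, which counts as a hit.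

I set the two barriers against each other directly. In the calculation, the barrier in electronic energy above the reactant at its lowest located minimum at ωB97M-V/def2-TZVP//B3LYP-D3(BJ)/def2-SVP in the gas phase of the boat path lies 7.8 kcal/mol above that of the chair path. The verdict on the fork comes next: the chair path is favoured over the boat path, of the paths computed. I check the two ends of the reaction as well, and the reaction energy in electronic energy between the separate, relaxed molecules of the two sides at ωB97M-V/def2-TZVP//B3LYP-D3(BJ)/def2-SVP in the gas phase on the chair path, 0.0 kcal/mol, and that on the boat path, 0.0 kcal/mol, are about the same.

What sets the two transition states apart? I go one question at a time. For bond orders and charges I need a definition: the charges are IAO charges and the bond orders are of Wiberg's kind, in the IAO basis, at B3LYP-D3(BJ)/def2-SVP.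

How far along does each saddle point sit? Computed, the transition state is central in both paths. For the two bonds drawn as forming and breaking, the mean share of their change in bond order that the two forming and breaking bonds have made at the chair transition state, 51%, and that at the boat transition state, 50%, are about the same.

Do all six changing bonds move evenly? Here the synchronicity at the chair transition state, 0.64, is smaller than that at the boat transition state, 0.88. Inside the chair I can say which of the two bonds has gone further: at the chair transition state, C1-C9 is less advanced than C4-C5.

Where does the charge sit on the ends that join? For one end, the charge on C4 at the boat transition state, -0.27 e, is more negative than that at the chair transition state, -0.24 e. For its partner, the charge on C5 at the boat transition state, -0.27 e, is more negative than that at the chair transition state, -0.24 e. The ends that part come next. The chair has -0.24 e on C1 at the chair transition state and -0.24 e on C9. The boat has -0.26 e on C1 at the boat transition state and -0.26 e on C9.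

One check remains, the barriers at the level of the geometries themselves: the barrier in electronic energy above the reactant at its lowest located minimum at B3LYP-D3(BJ)/def2-SVP in the gas phase on the chair path, 30.2 kcal/mol, is lower than that on the boat path, 38.2 kcal/mol.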